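In `C[N-:6][N+:1]#[C:7]C(F)(F)F` a methyl group sits on N6, which bears a formal negative charge, and a trifluoromethyl group sits on C7; N1, between them, bears a formal positive charge, carries no substituent and is triply bonded to C7. In `C[C:4](c1ccoc1)=[O:3]`, a ketone, the carbonyl carbon C4 bears a methyl group and a furan ring, attached through the ring carbon one atom removed from the ring oxygen. The step as drawn is `C[N-:6][N+:1]#[C:7]C(F)(F)F.C[C:4](c1ccoc1)=[O:3]>>C[N:6]1[N:1]=[C:7](C(F)(F)F)[O:3][C@@:4]1(C)c1ccoc1`. As drawn, from left to right, this step is a 1,3-dipolar cycloaddition of a nitrile imine to a carbonyl group. Both molecules on the left are neutral overall, and the right side holds a single molecule, `C[N:6]1[N:1]=[C:7](C(F)(F)F)[O:3][C@@:4]1(C)c1ccoc1`, a five-membered ring of N6, N1, C7, O3 and C4 with no formal charges. Two bonds are new on that side: C7-O3 and N6-C4. Each joins one end of the three-atom unit of the nitrile imine to one atom of the carbonyl group. No pair of atoms bonded on the left comes apart on the right. O3-C4 drops to a single bond, and C7-N1, triple on the left, is drawn double in the ring. C4, three-connected in the ketone, has four different groups in the product, namely O3, N6, the methyl group and the furan ring, and it is drawn with a defined configuration. C7, two-connected on the left, is three-connected in the ring, and N6 likewise has three neighbours there. One set of geometries, optimised at B3LYP-D3(BJ)/def2-SVP, serves both levels; by reaction energy is meant the difference between the separate, relaxed molecules of the two sides; electronic energies in the gas phase are used throughout. The reaction energy of this step is -39.4 kcal/mol at B3LYP/def2-SVP, -48.0 kcal/mol at B3LYP-D3(BJ)/def2-SVP: the reaction energy shifts by -8.6 kcal/mol. Over 67 counted steps of this class, the shift has a median of -6.0 kcal/mol, eight of ten from -8.0 kcal/mol to -4.3 kcal/mol; this step, one of those counted, lies under that span. For a further step in this class, the estimate of the reaction energy at B3LYP-D3(BJ)/def2-SVP is the value at B3LYP/def2-SVP less 6.0 kcal/mol, give or take 2.0 kcal/mol (how far that span reaches from its median); the margin tells how well the one level can stand in for the other in this class, not how accurate either is. For this step the rule yields -39.4 kcal/mol less 6.0 kcal/mol, that is -45.4 kcal/mol; the calculation at B3LYP-D3(BJ)/def2-SVP has -48.0 kcal/mol; the difference, 2.6 kcal/mol, is outside the margin.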